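`CCC(=O)[C:4]1=[C:8](C)[CH2:7][S@@:3](=O)[O:6][CH2:1]1`

C7-S3 and C1-O6 are the two bonds that have to break in `CCC(=O)[C:4]1=[C:8](C)[CH2:7][S@@:3](=O)[O:6][CH2:1]1>>CCC(=O)[C:4]([C:8](C)=[CH2:7])=[CH2:1].O=[S:3]=[O:6]`. Both belong to the six-membered ring of the reactant, which runs from C1 through O6, S3, C7, C8 and C4 back to C1. C1 and C7 are the two methylene carbons of that ring, C1 bound to oxygen and C7 bound to sulfur. C4 carries the propanoyl group, C8 carries a methyl group, and S3 bears one further oxygen outside the ring.

What becomes of the atoms that remain? Once those two bonds are gone, the ring has opened and two molecules stand apart: the diene `[CH2:7]=[C:8](C)[C:4](=[CH2:1])C(=O)CC` and sulfur dioxide, `O=[S:3]=[O:6]`. C8-C4 drops to a single bond. C7-C8 rises to a double bond, and C4-C1 rises to a double bond. O6-S3 gains double-bond character. C1 and C7 are now the two methylene ends of the diene, and the propanoyl and methyl groups stay where they were.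

Where, then, is the fork? The bonds are the same on both paths, and the paths go by their names. The endo path is drawn from `CCC(=O)[C:4]1=[C:8](C)[CH2:7][S@@:3](=O)[O:6][CH2:1]1`, the exo path from `CCC(=O)[C:4]1=[C:8](C)[CH2:7][S@:3](=O)[O:6][CH2:1]1`, but the two drawings are mirror images, and either enantiomer can take either path. On both paths the reacting atoms form a ring of six atoms at the transition state. Three questions are open: how far the two bonds have stretched at each transition state, what barrier each path has, and what sets the two transition states apart.

How far have the two bonds stretched? For all that comes next, the charges are IAO charges and the bond orders are of Wiberg's kind, in the IAO basis, at B3LYP-D3(BJ)/def2-SVP. The endo path shows C7-S3 at 2.28 Å and C1-O6 at 1.95 Å at the endo transition state. The exo path shows C7-S3 at 2.34 Å and C1-O6 at 1.97 Å at the exo transition state.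

What barrier does each path have? Unless something else is named, an energy here is an electronic energy at ωB97M-V/def2-TZVP on geometries from B3LYP-D3(BJ)/def2-SVP in the gas phase and a barrier is counted from the reactant at its lowest located minimum. For the two paths, going from the exo path to the endo path lowers the barrier in electronic energy above the reactant at its lowest located minimum at ωB97M-V/def2-TZVP//B3LYP-D3(BJ)/def2-SVP in the gas phase by 3.4 kcal/mol, from 24.6 kcal/mol to 21.2 kcal/mol.

Which way does the fork lean on these energies? The endo path is favoured over the exo path, of the paths computed.

What sets the two transition states apart? The place to start is the bond to sulfur: C7-S3 at the endo transition state, 2.28 Å, is shorter than that bond at the exo transition state, 2.34 Å. The next question takes in the other distance and the charges on the reacting atoms. The two paths are about the same in the C1-O6 distance, the charge on C7, the charge on C1, the charge on O6 and the charge on S3, all at the transition state.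

How do the two breaking bonds stand to each other? The exo path gives the answer here: C1-O6 and C7-S3 are about equally far along at the exo transition state. And where along the path does each saddle point lie? The transition state is central in both paths.

What of the far end of each path? Both paths finish in the same two molecules, and the reaction energy in electronic energy between the separate, relaxed molecules of the two sides at ωB97M-V/def2-TZVP//B3LYP-D3(BJ)/def2-SVP in the gas phase on the exo path, 10.9 kcal/mol, is higher than that on the endo path, 9.8 kcal/mol. That gap can only come from the conformers computed.

How does the comparison of barriers look with the method that supplied the geometries? The barrier in electronic energy above the reactant at its lowest located minimum at B3LYP-D3(BJ)/def2-SVP in the gas phase on the endo path, 16.9 kcal/mol, is lower than that on the exo path, 19.7 kcal/mol.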